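Look at what sits on the reacting atoms of `Br/[CH:3]=[CH:8]/[CH:6]=[CH2:2]` and `N#Cc1cccc([CH:4]=[O:5])c1`. You have a bromine atom on C3 and a methylene end at C2, with C8 and C6 between them. In the second molecule, C4 carries one hydrogen and a benzene ring, the cyano group stands meta to C4 on that ring, and O5 is double-bonded to C4. Now write the step out: `Br/[CH:3]=[CH:8]/[CH:6]=[CH2:2].N#Cc1cccc([CH:4]=[O:5])c1>>N#Cc1cccc([C@@H:4]2[C@H:3](Br)[CH:8]=[CH:6][CH2:2][O:5]2)c1`. The step drawn here, read from left to right, is a hetero-Diels-Alder reaction of a diene with a heterodienophile.

What changes? Two bonds form: C3-C4 and C2-O5. C4-O5 drops to a single bond, C3-C8 and C6-C2 each drop to a single bond, and C8-C6 rises to a double bond. The product holds a six-membered ring of C4, C3, C8, C6, C2 and O5, with the bromine on C3, right beside the carbon that bears the benzene ring.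

Where do the structures come from? The saddle point and the minima on both sides were optimised at B3LYP-D3(BJ)/def2-SVP in the gas phase, and at the saddle point the reacting atoms form a ring of six atoms, with an endo shape. Every other level you meet here is a single point on those geometries. Keep your questions open for now: how high is the barrier at each level, how far apart do the levels put it, and what is the reaction energy at each?

One convention comes in at this point: unless the sentence names something else, read every energy as electronic energy at B3LYP-D3(BJ)/def2-SVP in the gas phase and every barrier as measured from the separated molecules.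

Take the shifts before the barriers themselves. Start with the dispersion term: at B3LYP-D3(BJ)/def2-SVP, in electronic energy, the D3(BJ) dispersion term lowers the barrier, counted from the separated molecules, by 11.5 kcal/mol. Now change the basis set alone. Going from B3LYP-D3(BJ)/def2-SVP to B3LYP-D3(BJ)/def2-TZVP//B3LYP-D3(BJ)/def2-SVP, in electronic energy in the gas phase, raises the barrier, counted from the separated molecules, by 3.9 kcal/mol. Next, take a level with another functional and another basis set. Going from B3LYP-D3(BJ)/def2-SVP to M06-2X/6-31G(d)//B3LYP-D3(BJ)/def2-SVP, in electronic energy in the gas phase, raises the barrier, counted from the separated molecules, by 2.1 kcal/mol. And the next level along? Going from B3LYP-D3(BJ)/def2-SVP to PBE0-D3(BJ)/def2-TZVP//B3LYP-D3(BJ)/def2-SVP, in electronic energy in the gas phase, moves the barrier, counted from the separated molecules, by 0.9 kcal/mol: the two values count as about the same. The last one? Going from B3LYP-D3(BJ)/def2-SVP to ωB97M-V/def2-TZVP//B3LYP-D3(BJ)/def2-SVP, in electronic energy in the gas phase, raises the barrier, counted from the separated molecules, by 5.6 kcal/mol.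

So what do the barriers themselves come to? Level after level on the same structures (the saddle point and the minima on both sides, from B3LYP-D3(BJ)/def2-SVP), the barrier in electronic energy above the separated molecules in the gas phase reads 17.8 kcal/mol at B3LYP-D3(BJ)/def2-SVP, 29.3 kcal/mol at B3LYP/def2-SVP, 21.7 kcal/mol at B3LYP-D3(BJ)/def2-TZVP, 19.9 kcal/mol at M06-2X/6-31G(d), 18.7 kcal/mol at PBE0-D3(BJ)/def2-TZVP and 23.4 kcal/mol at ωB97M-V/def2-TZVP.

Now the reaction energies, taken in that same order of levels, from the two separate molecules to the ring. The calculation assigns the step a reaction energy of -24.6 kcal/mol between the separate, relaxed molecules of the two sides, in electronic energy at B3LYP-D3(BJ)/def2-SVP in the gas phase. Next comes a reaction energy of -15.4 kcal/mol between the separate, relaxed molecules of the two sides, in electronic energy at B3LYP/def2-SVP//B3LYP-D3(BJ)/def2-SVP in the gas phase. Then you have a reaction energy of -18.6 kcal/mol between the separate, relaxed molecules of the two sides, in electronic energy at B3LYP-D3(BJ)/def2-TZVP//B3LYP-D3(BJ)/def2-SVP in the gas phase, and after it a reaction energy of -30.7 kcal/mol between the separate, relaxed molecules of the two sides, in electronic energy at M06-2X/6-31G(d)//B3LYP-D3(BJ)/def2-SVP in the gas phase. Last stand a reaction energy of -27.9 kcal/mol between the separate, relaxed molecules of the two sides, in electronic energy at PBE0-D3(BJ)/def2-TZVP//B3LYP-D3(BJ)/def2-SVP in the gas phase and a reaction energy of -26.3 kcal/mol between the separate, relaxed molecules of the two sides, in electronic energy at ωB97M-V/def2-TZVP//B3LYP-D3(BJ)/def2-SVP in the gas phase.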